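`N#C[C:1](C#N)=[CH:2][CH2:5][N:9]=[N+:7]=[N-:6]>>N#C[C:1](C#N)([CH:2]=[CH2:5])[N:6]=[N+:7]=[N-:9]`

`CCC[C:1](CCC)=[CH:2][CH2:5][N:9]=[N+:7]=[N-:6]>>CCC[C:1](CCC)([CH:2]=[CH2:5])[N:6]=[N+:7]=[N-:9]`

Each of the two reactions drawn here, read from left to right, is a [3,3]-sigmatropic shift of an allylic azide (Winstein rearrangement).

Both reactions share one reacting skeleton: a three-carbon chain of C1, C2 and C5, and a chain of three nitrogen atoms, N9, N7 and N6. In each reactant, C5 is a methylene carbon that bears the azide through N9 and is joined by a single bond to C2. C2 carries one hydrogen and is joined by a double bond to C1. In the same step, N6-C1 forms and N9-C5 breaks. C5-C2 rises to a double bond, and C2-C1 drops to a single bond. N6, the terminal nitrogen of the azide in the reactant, becomes the nitrogen bound to carbon, and N9 becomes the terminal one, with N7 between them on both sides of the arrow. The change from one member to the other sits directly on a reacting atom, C1, the carbon at which the new bond to nitrogen forms: C1 carries two cyano groups in the cyano member and two propyl groups in the propyl member. In each product, C1 bears the azide through N6, its two original groups and a vinyl group made of C2 and C5, with C5 as the terminal methylene carbon. The product of the cyano member is `C=CC(C#N)(C#N)N=[N+]=[N-]`, and that of the propyl member is `C=CC(CCC)(CCC)N=[N+]=[N-]`.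

The geometries come from B3LYP-D3(BJ)/def2-SVP for both kinds of energy, the harmonic frequencies from the same level; no lower barrier is named where the two lie within 1.0 kcal/mol; the zero of both barriers is the reactant at its lowest located minimum; the level B3LYP-D3(BJ)/def2-SVP and the gas phase apply to every barrier here; the free energies are for 298.15 K, each molecule taken as an ideal gas at 1 atm. The barriers in electronic energy are 32.3 kcal/mol for the cyano member and 22.9 kcal/mol for the propyl member, a gap of 9.4 kcal/mol with the propyl member as the lower. In free energy the calculation gives 32.3 kcal/mol for the cyano member and 23.6 kcal/mol for the propyl member, a gap of 8.7 kcal/mol with the propyl member as the lower. Going from electronic energy to free energy, the barrier of the cyano member moves by 0.0 kcal/mol, that of the propyl member by +0.7 kcal/mol; the gap between the two, counted as the propyl member's barrier less the cyano member's, changes from -9.4 kcal/mol to -8.7 kcal/mol, by 0.7 kcal/mol. Across 106 counted pairs of 82 reactions in this class, by size, the median move is 0.1 kcal/mol for a barrier and 0.3 kcal/mol for a gap, and eight gaps of ten move by 0.6 kcal/mol or less; of the 92 pairs whose gap is called in electronic energy, the order in free energy is the same in 87, the reverse in none and too close to call in 5; the count takes in this pair too. Should a further pair of this class come up, take the gap in electronic energy as the estimate of the gap in free energy, usually to within 0.6 kcal/mol; the barriers themselves move no further in this class: 0.1 kcal/mol in the median against 0.3 kcal/mol; what is counted is what the change of the kind of energy does to a pair's gap, not the error of the harmonic treatment. This pair's own move of the gap, 0.7 kcal/mol, lies beyond the 0.6 kcal/mol that covers eight cases of ten; the order of the two holds, with the propyl member the lower in electronic energy as in free energy.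

How often such an estimate holds was counted on some computed cases of the class; for further cases it may hold less often.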